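Given `C=[C:9]=[CH2:8].CO[N:7]([C:5](=O)O)[CH3:1]>>C=[C:9]([C:5](=O)O)[CH3:8].CO[N:7]=[CH2:1]`, the forecaster thought of a group transfer of the ene type. Partner A is `CO[N:7]([CH3:1])[C:5](=O)O`, which bears C1, H1, C5 and N7, and partner B is `C=[C:9]=[CH2:8]`, which bears C8 and C9. The drawn structures ask for two new bonds, C8-H1 and C5-C9, and for the loss of two old ones, C1-H1 and N7-C5. H1 passes from the methyl carbon on nitrogen to a terminal carbon of the allene, and the carboxyl carbon C5 passes from N7 to the central carbon C9. C1-N7 rises to a double bond, and C8-C9 drops to a single bond. The reacting atoms H1, C1, N7, C5, C9 and C8 form a ring of six atoms at the transition state.

The forecaster reasoned that carbon migration should be the costly part of such a transfer. It reasoned that the new carbon-carbon bond would form through bent, poorly directed overlap. It reasoned that the nitrogen-carbon bond to the carboxyl group should be strong, since delocalization from nitrogen into the carbonyl would stabilize it. The cost of organizing a six-membered cyclic transition state around a migrating carboxyl carbon was expected to fix the barrier at a value typical of thermal ene reactions with carbon migration. The forecaster expected the hydrogen transfer to be partly complete at the transition state. The N7-C5 bond should be well stretched there, since the carboxyl carbon would have to travel toward C9 as the hydrogen moved. The balance of bond making and breaking should place the transition state centrally between reactant and product.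

Now the energies. The level is ωB97M-V/def2-TZVP//B3LYP-D3(BJ)/def2-SVP in the gas phase and the energies are given in electronic energy, unless something else is named; a barrier is counted from the separated molecules. A first figure for the climb is a barrier in electronic energy above the separated molecules at B3LYP-D3(BJ)/def2-SVP in the gas phase that comes to 51.5 kcal/mol. The climb then comes out as a barrier in electronic energy above the separated molecules at ωB97M-V/def2-TZVP//B3LYP-D3(BJ)/def2-SVP in the gas phase that comes to 61.2 kcal/mol, and the blind forecast of 42.0 kcal/mol for the barrier in electronic energy above the separated molecules at ωB97M-V/def2-TZVP//B3LYP-D3(BJ)/def2-SVP in the gas phase came out 19.2 kcal/mol too low. Across the reaction as a whole the calculation gives a reaction energy of -19.7 kcal/mol in electronic energy between the separate, relaxed molecules of the two sides at ωB97M-V/def2-TZVP//B3LYP-D3(BJ)/def2-SVP in the gas phase. Reshaping each molecule for the transition state has its price, and the electronic distortion energy of partner B at B3LYP-D3(BJ)/def2-SVP in the gas phase, 30.9 kcal/mol, is smaller than that of partner A, 56.7 kcal/mol. The two reshaped partners then meet with an electronic interaction energy of -36.0 kcal/mol between the two distorted partners at the transition state at B3LYP-D3(BJ)/def2-SVP in the gas phase.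

Now the geometry of the saddle point. At H1 the optimised structure has C1-H1 at 1.55 Å at the transition state and C8-H1 at 1.23 Å. The forecast of 1.50 Å for C8-H1 came out 0.27 Å too long. On the carbon side of the ring, the computed structure has C5-C9 at 2.15 Å. The bond that C5 must leave stands as N7-C5 at 1.40 Å at the reactant end of the path and N7-C5 at 1.47 Å at the transition state. The forecast of 2.05 Å for N7-C5 came out 0.58 Å too long. Motion across the saddle point comes with a single imaginary frequency of 726i cm-1. Of the stretching of the four forming and breaking bonds in the imaginary mode, C1-H1 makes up 59%, and of the stretching of the four forming and breaking bonds in the imaginary mode, C8-H1 makes up 28%.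

The bond orders are of Wiberg's kind, in the IAO basis and the charges are IAO charges, at B3LYP-D3(BJ)/def2-SVP. Between the partners, partner A has given up 0.13 e of charge at the transition state, and partner B has taken up 0.13 e of charge at the transition state. At H1, C8-H1 has covered 69% of the way to its product bond order at the transition state, and C1-H1 has covered 69% of the way to its product bond order. At the carboxyl carbon, C5-C9 has covered 31% of the way to its product bond order, and N7-C5 has covered 16% of the way to its product bond order. On average the four forming and breaking bonds stand at 46% of their change in bond order. The blind forecast that the transition state would be central holds: this is a central transition state.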